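I start with the bonds. In `O=[S@@:3]1[O:2][CH2:9][CH:4]=[CH:8][C@@H:6]1c1c(F)c(F)c(F)c(F)c1F>>O=[S:3]=[O:2].Fc1c(F)c(F)c(/[CH:6]=[CH:8]/[CH:4]=[CH2:9])c(F)c1F`, C6-S3 and C9-O2 have to break. No new bond joins two atoms that were apart. The atoms S3, O2, C9, C4, C8 and C6 make up the drawn ring of six. C6 carries the ring with five fluorines, and S3 carries a second oxygen, drawn double on both sides. I commit to the rest of the drawing. C6-C8 rises to a double bond. C4-C9 rises to a double bond. C8-C4 drops to a single bond. O2-S3 rises to a double bond. That leaves sulfur dioxide and an open chain of four carbons with the fluorinated ring at its end.

The step drawn here, read from left to right, is a retro-hetero-Diels-Alder loss of sulfur dioxide from a sultine to a diene.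

The saddle point and the minima on both sides were optimised at B3LYP-D3(BJ)/def2-SVP, in the gas phase. Every other level I use is a single point on those structures. At the saddle point, the reacting atoms form a ring of six atoms, endo. I have three questions. How high is the barrier? What does each other level give for it? How far does each one lie from the level of the geometry?

One convention comes in now: unless something else is named, an energy here is an electronic energy at B3LYP-D3(BJ)/def2-SVP in the gas phase, and a barrier is counted from the reactant at its lowest located minimum. The calculation starts me off with a 17.3 kcal/mol barrier in electronic energy above the reactant at its lowest located minimum at B3LYP-D3(BJ)/def2-SVP in the gas phase. Leaving out the dispersion term, I have a 16.6 kcal/mol barrier in electronic energy above the reactant at its lowest located minimum at B3LYP/def2-SVP//B3LYP-D3(BJ)/def2-SVP in the gas phase. Changing the basis set brings a 16.7 kcal/mol barrier in electronic energy above the reactant at its lowest located minimum at B3LYP-D3(BJ)/6-31G(d)//B3LYP-D3(BJ)/def2-SVP in the gas phase. Changing the functional brings a 22.8 kcal/mol barrier in electronic energy above the reactant at its lowest located minimum at PBE0-D3(BJ)/def2-SVP//B3LYP-D3(BJ)/def2-SVP in the gas phase.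

Now the end of the step. Where do sulfur dioxide and the diene lie against the sultine? I begin with a reaction energy of 9.3 kcal/mol in electronic energy between the separate, relaxed molecules of the two sides at B3LYP-D3(BJ)/def2-SVP in the gas phase. Leaving out the dispersion term, I have a reaction energy of 0.3 kcal/mol in electronic energy between the separate, relaxed molecules of the two sides at B3LYP/def2-SVP//B3LYP-D3(BJ)/def2-SVP in the gas phase. The change of basis set brings a reaction energy of 7.6 kcal/mol in electronic energy between the separate, relaxed molecules of the two sides at B3LYP-D3(BJ)/6-31G(d)//B3LYP-D3(BJ)/def2-SVP in the gas phase. The change of functional brings a reaction energy of 16.5 kcal/mol in electronic energy between the separate, relaxed molecules of the two sides at PBE0-D3(BJ)/def2-SVP//B3LYP-D3(BJ)/def2-SVP in the gas phase.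

Now I go back to the barrier and take the shifts in the same order. I begin with the dispersion term: at B3LYP-D3(BJ)/def2-SVP, in electronic energy, the D3(BJ) dispersion term moves the barrier, counted from the reactant at its lowest located minimum, by 0.7 kcal/mol, which counts as about the same. Then comes the basis set: set against B3LYP-D3(BJ)/def2-SVP, B3LYP-D3(BJ)/6-31G(d)//B3LYP-D3(BJ)/def2-SVP moves the barrier, counted from the reactant at its lowest located minimum, by 0.6 kcal/mol, which counts as about the same, both in electronic energy in the gas phase. I finish with the functional: set against B3LYP-D3(BJ)/def2-SVP, PBE0-D3(BJ)/def2-SVP//B3LYP-D3(BJ)/def2-SVP raises the barrier, counted from the reactant at its lowest located minimum, by 5.6 kcal/mol, both in electronic energy in the gas phase.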